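Notes to self, starting at the reactant end of the path, with the ring of `CO[C:8]1=[CH:2][CH2:1][S:5](=O)(=O)[C:6]1(C)C` closed and every bond as drawn. The ring has five members: S5, C1, C2, C8 and C6. S5 carries two oxo groups and is bonded to C1, a methylene carbon, and to C6, which bears two methyl groups. C8 carries the methoxy group. It is singly bonded to C6 and doubly bonded to C2, and C2, which has one hydrogen, closes the ring through its single bond to C1.

The whole step as drawn: `CO[C:8]1=[CH:2][CH2:1][S:5](=O)(=O)[C:6]1(C)C>>CO[C:8]([CH:2]=[CH2:1])=[C:6](C)C.O=[S:5]=O`.

The step drawn here, read from left to right, is a cheletropic loss of sulfur dioxide from a 3-sulfolene to a diene.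

Now read the two sides against each other. One molecule stands on the left and two on the right. C1-S5 and C6-S5 break, and S5 keeps both of its oxygens and leaves as `O=S=O`. The four carbons run as an open chain in the diene `[CH2:1]=[CH:2][C:8](OC)=[C:6](C)C`: C1, C2, C8, C6. In that chain C1-C2 rises to a double bond, C8-C6 rises to a double bond, and C2-C8 drops to a single bond. The methoxy group stays on C8, the two methyl groups stay on C6, and C1 becomes a terminal methylene.

Conventions for everything below: unless something else is named, barriers are counted from the minimum at the reactant end of the path and given in electronic energy, in the gas phase, at B3LYP-D3(BJ)/def2-SVP. Also, bond orders are Wiberg bond orders in the IAO basis.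

The two labels to watch are C1-S5 and C6-S5. What do they measure partway up the climb? Once 24% of the stretch of the path in which the bonds change lies behind, the electronic energy at B3LYP-D3(BJ)/def2-SVP in the gas phase has come to 17.2 kcal/mol above the minimum at the reactant end of the path; C1-S5 measures 2.17 Å (bond order 0.52), C6-S5 measures 2.00 Å (0.59).

Where does the transition state lie? 45% of the stretch of the path in which the bonds change lies before the transition state. Judged by how far the bond changes have come at the transition state, 55% on average (under 40% early, over 60% late), the transition state is central; the per cent of the stretch says where it lies on the way, which is another measure.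

How high is the barrier at that saddle point? In the calculation, the climb comes out as a 22.2 kcal/mol barrier in electronic energy above the minimum at the reactant end of the path at B3LYP-D3(BJ)/def2-SVP in the gas phase. Right beside it stands a 36.9 kcal/mol barrier in electronic energy above the minimum at the reactant end of the path at ωB97M-V/def2-TZVP//B3LYP-D3(BJ)/def2-SVP in the gas phase.

The path runs in one stage.

Back to S5 and its two carbons: what is left of C1-S5 and C6-S5 toward the close of the stretch? Once 97% of the stretch of the path in which the bonds change lies behind, the electronic energy at B3LYP-D3(BJ)/def2-SVP in the gas phase has come to 12.0 kcal/mol above the minimum at the reactant end of the path; C1-S5 measures 3.07 Å (bond order 0.03), C6-S5 measures 2.62 Å (0.13).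

The point at 97% of that stretch is not the path's end: its energy stands 8.2 kcal/mol above the minimum at the product end of the path.

The calculation gives a reaction energy that comes to 3.8 kcal/mol in electronic energy between the minima at the two ends of the path at B3LYP-D3(BJ)/def2-SVP in the gas phase. With the geometries unchanged, a better level, ωB97M-V/def2-TZVP, gives this step a reaction energy of +17.9 kcal/mol.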